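`c1ccc(/[CH:2]=[CH:5]\[CH2:4][O:1][CH:3]=[CH2:8])nc1`

Take the six atoms that make up the ring at the saddle point, a boat of C2, C5, C4, O1, C3 and C8, and find them in the reaction as drawn: `c1ccc(/[CH:2]=[CH:5]\[CH2:4][O:1][CH:3]=[CH2:8])nc1>>c1ccc([C@H:2]([CH2:8][CH:3]=[O:1])[CH:5]=[CH2:4])nc1`. What do you have on the left? You have `[CH2:8]=[CH:3][O:1][CH2:4]/[CH:5]=[CH:2]\c1ccccn1`, an allyl vinyl ether. O1 carries two carbons. On one side stands C3, which is double-bonded to the methylene end C8. On the other side stands the methylene carbon C4, joined to C5, and C5 is double-bonded to C2. C2 bears a six-membered ring that holds one nitrogen, attached at the ring carbon next to that nitrogen. Read along that line and you get a chain of six atoms: C2, C5, C4, O1, C3, C8. Where are its two ends? They are C2 and C8, each a carbon of a double bond, and no bond links them as drawn.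

Now look at the right: `[CH2:4]=[CH:5][C@@H:2]([CH2:8][CH:3]=[O:1])c1ccccn1`. What has happened to the chain? C2 and C8 are joined, so C8-C2 forms. O1 is no longer attached to C4, so O1-C4 breaks, and that is the middle bond of the chain. What becomes of the rest? O1 stays on C3 alone, and C3-O1 rises to a double bond, which makes C3 an aldehyde carbon. C4 stays on C5 alone, and C4-C5 rises to a double bond, which gives a vinyl group with C4 as its methylene end. C8-C3 drops to a single bond, and C5-C2 drops to a single bond. How many bonds is that? One forms, one breaks and four change their order, all in the same step. The nitrogen ring comes through unchanged. C2 ends up with four different groups: a hydrogen, the nitrogen ring, the vinyl group and the carbon C8 of the aldehyde arm, so the product as drawn has a stereocentre at C2.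

No structure was relaxed in a solvent: each number there rests on single points at the gas-phase geometries and is set against the gas phase; energies are electronic, at B3LYP-D3(BJ)/def2-SVP, the barrier counted from the minimum at the reactant end of the path; 0.5 kcal/mol or less counts as about the same. The calculation finds a barrier of 34.1 kcal/mol in the gas phase. For acetonitrile, the conductor-like model lowers the barrier by 1.9 kcal/mol; SMD lowers it by 1.1 kcal/mol. For toluene, the conductor-like model lowers the barrier by 0.9 kcal/mol; SMD lowers it by 0.3 kcal/mol: the second counts as about the same as in the gas phase. Acetonitrile leaves the barrier 1.0 kcal/mol below where toluene leaves it, both in the conductor-like model. The charges are IAO charges. The labelled atoms are C2, C5, C4, O1, C3 and C8, the chain from the carbon bearing the nitrogen ring through the ether oxygen to the vinyl end, and at them C8-C2 forms, O1-C4 breaks, C3-O1 and C4-C5 each rise to a double bond, and C8-C3 and C5-C2 each drop to a single bond. Signs aside, the labelled atoms bear 0.15 e more charge at the transition state than at the reactant end of the path. In every 100 steps computed alike whose labelled atoms bear over 0.10 e more charge, signs aside, at the transition state, acetonitrile in the conductor-like model lowers the barrier in 73, raises it in 7 and leaves it about the same in 20: this step belongs to the 73 with the lower barrier; in SMD acetonitrile lowers this step's barrier.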